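The reaction as drawn is `CC[C@@H:1](C)[C:8](=O)[N:4]=[N+:3]=[N-:6]>>CC[C@@H:1](C)[N:4]=[C:8]=O.[N:3]#[N:6]`.

Here C1-N4 forms, C1-C8 breaks and N4-N3 breaks.

The step drawn here, read from left to right, is a Curtius rearrangement.

What is the reactant? It is one molecule, `CC[C@@H:1](C)[C:8](=O)[N:4]=[N+:3]=[N-:6]`, an acyl azide. Its carbonyl carbon C8 carries an oxygen by a double bond, and C1 and N4 by single bonds. The atoms N4, N3 and N6 make up a chain of three nitrogens, drawn with two double bonds, N4-N3 and N3-N6. In this drawing, N3 bears a formal positive charge and N6 a formal negative charge.

What sits at C1? This carbon is a stereocentre. It bears one hydrogen, a methyl group, an ethyl group and C8, and the hydrogen and the two alkyl groups make it the branching carbon of a sec-butyl group.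

Which drawn bonds stay untouched? The carbon-oxygen double bond at C8 appears on both sides of the reaction, and so do the bonds from C1 to its hydrogen, its methyl group and its ethyl group.

What is new on the right-hand side? There are two molecules, the isocyanate `CC[C@@H:1](C)[N:4]=[C:8]=O` and dinitrogen, `[N:3]#[N:6]`. In the isocyanate, C1 bears N4 through the new single bond C1-N4. C8-N4 rises to a double bond, and C8 now bears two double bonds, one to N4 and one to oxygen. In dinitrogen, N3-N6 rises to a triple bond, and neither atom bears a formal charge. The stereo mark at C1 is drawn with the same sense on both sides, with N4 in the place that C8 held.

In this class one molecule passes through the saddle point; level, geometries and harmonic frequencies: B3LYP-D3(BJ)/def2-SVP; an ideal gas, 298.15 K, 1 atm; barriers count from the reactant at its lowest located minimum. Added here are the changes in zero-point energy and thermal enthalpy and the entropy term, which is minus the temperature times the change in entropy. This reaction's barrier: 34.0 kcal/mol in electronic energy, 30.6 kcal/mol in free energy; the correction is -3.4 kcal/mol. By itself the entropy term is -1.0 kcal/mol: on one molecule's way to the saddle point, translation and nearly all rotation stay as they were. Four in five of 220 counted reactions of the class show a correction from -4.9 kcal/mol to -3.1 kcal/mol, median -3.6 kcal/mol; here it lies inside that range. For a further reaction of the class: its electronic barrier less 3.6 kcal/mol, margin 1.3 kcal/mol: enough in at least four of five counted reactions. For this reaction the median correction gives 30.4 kcal/mol, the computed barrier 30.6 kcal/mol: a gap of 0.2 kcal/mol, inside the margin. With the geometries unchanged, a better level, ωB97M-V/def2-TZVP, gives this step an electronic barrier of 26.1 kcal/mol.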